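Trust nothing yet, and look at the reactant end of the path. Two separate molecules stand there, `CN=[N+]=[N-]` and `C=C(C)C(C)C`, and the whole change is drawn as `C[N:5]=[N+:9]=[N-:8].CC(C)[C:7](C)=[CH2:3]>>CC(C)[C@:7]1(C)[N:5](C)[N:9]=[N:8][CH2:3]1`.

As drawn, from left to right, this step is a 1,3-dipolar cycloaddition of an azide to an alkene.

Read the drawing atom by atom. In the azide a methyl group is bonded to N5, and the chain runs from N5 through N9 to N8, with a formal plus charge on N9 and a formal minus charge on N8. N8 is bonded to N9 alone on the left of the arrow, and on the right it has C3 as well. In the alkene C3 is a methylene end, doubly bonded to C7, and C7 carries a methyl group and an isopropyl group. Check the hydrogens: C3 has two on both sides of the arrow, and C7 has none on either side. No atom leaves. On the right N5 is bonded to C7 and N8 to C3, so a ring of five atoms closes: N5, N9, N8, C3 and C7. Two bonds form, N5-C7 and N8-C3. C7-C3 drops to a single bond, and so does N5-N9, drawn double on the left and single on the right. C7 ends up with four different groups, and the drawing gives it a definite configuration.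

Heights and distances have to come from the calculation. Its terms need stating: unless something else is named, barriers are counted from the complex of the two partners and given in electronic energy, in the gas phase, at B3LYP-D3(BJ)/def2-SVP. For the bonds, by bond order is meant the Wiberg bond order in the IAO basis, by charge the IAO charge.

How far apart are N5 and C7, and how far N8 and C3, near the start of the stretch in which the bonds change? The point at 2% of the stretch of the path in which the bonds change has an electronic energy at B3LYP-D3(BJ)/def2-SVP in the gas phase of 9.8 kcal/mol above the complex of the two partners, with 2.55 Å for N5-C7 (bond order 0.05), 2.60 Å for N8-C3 (0.06).

Where, then, does the transition state lie? The transition state comes at 43% of the stretch of the path in which the bonds change. How high does it stand? The calculation gives an 18.4 kcal/mol barrier in electronic energy above the complex of the two partners at B3LYP-D3(BJ)/def2-SVP in the gas phase, and beside it stands a 23.3 kcal/mol barrier in electronic energy above the complex of the two partners at ωB97M-V/def2-TZVP//B3LYP-D3(BJ)/def2-SVP in the gas phase. How far have the two forming bonds come at that transition state? Early or late is judged here by the bond orders: on average the two forming bonds have come 34% of their way at the transition state (early under 40%, late over 60%), which makes it early; the place on the way, in per cent of the stretch, is a second measure. The path has a single stage.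

Past the transition state, what lengths and bond orders do N5-C7 and N8-C3 reach? The point at 75% of the stretch of the path in which the bonds change has an electronic energy at B3LYP-D3(BJ)/def2-SVP in the gas phase of 5.8 kcal/mol above the complex of the two partners, with 1.91 Å for N5-C7 (bond order 0.64), 1.73 Å for N8-C3 (0.81). At 75% of that stretch the path is not yet at its end: the energy there lies 29.4 kcal/mol above the minimum at the product end of the path. The step has a -23.6 kcal/mol reaction energy in electronic energy between the minima at the two ends of the path at B3LYP-D3(BJ)/def2-SVP in the gas phase.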